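`[Ni:3]([Cl:1])([CH2:6][CH2:5]c1ccc(s1)-c1cc(cc(-c2occc2)n1)-c1ccoc1)<-[P:2](C)(C)C`

We begin at the metal, with the groups that sit next to Ni3 in this step: `[Ni:3]([Cl:1])([CH2:6][CH2:5]c1ccc(s1)-c1cc(cc(-c2occc2)n1)-c1ccoc1)<-[P:2](C)(C)C>>[NiH:3]<-1(<-[P:2](C)(C)C)([Cl:1])<-[CH2:6]=[CH:5]1c1ccc(s1)-c1cc(cc(n1)-c1occc1)-c1ccoc1`. The ligands on Ni3 at the start include trimethylphosphine and chloride. The third group on Ni3 is the carbon chain through C6, and C5 carries a thiophene ring joined to a pyridine ring that bears furan rings. As drawn, the step is a beta-hydride elimination at nickel. By the drawing, Ni3-H5 forms, and C5-H5 breaks; C5 joins Ni3 as part of the bound alkene. Both energies and geometries are those of OrbMol v2, a neural network potential. Though it is not drawn, at the start H5 and C5 are already held by Ni3, an agostic contact.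

The forecaster was given the drawing, the kind of step, the method and a note on the starting form, and no number. The forecaster took the start as a complex already held together, with the C5-H5 bond stretched and the metal supplied with most of what it needed, and concluded that the step asked for little beyond a short slide of H5 onto the metal and a rotation of C5 and C6 into a side-on alkene. It judged chloride a weak donor that readily made room for the arriving hydrogen, and it counted the move from alkyl to alkene as relief for the phosphine, a strong donor. It gave the thiophene ring on C5 a part in easing the saddle point, as that ring could share in the forming double bond and carry the positive charge building at C5. The distant pyridine and furan rings seemed to matter little. Against all this it set a neutral complex, whose metal was less electrophilic than a cationic one, and the energy spent on cleaving C5-H5. It settled on a small barrier and a late saddle point, with H5 already near a true hydride length from Ni3.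

Now we put the calculation on the board. All three points were computed with paired spins, as a singlet. We take the moving hydrogen first. In the first minimum C5-H5 reads 1.24 Å. Ni3-C5 is 2.09 Å in the first minimum. At the saddle point Ni3-H5 reads 1.45 Å; it is 1.59 Å in the first minimum and 1.44 Å in the second minimum. The guess for Ni3-H5 at the saddle point, 1.46 Å, proved 0.01 Å too long. Then we follow the carbon frame. In the first minimum Ni3-C6 is 1.88 Å, at the transition state 1.99 Å. At the transition state C6-C5 is 1.40 Å; it is 1.47 Å in the first minimum and 1.36 Å in the second minimum. For the remaining ligands we note the following. At the transition state Ni3-P2 stands at 2.17 Å; it is 2.23 Å in the first minimum and 2.13 Å in the second minimum. Ni3-Cl1 passes from 2.17 Å in the first minimum to 2.22 Å in the transition structure and to 2.24 Å in the second minimum. At the saddle point the angle C6-Ni3-Cl1 comes to 95°; it is 98° in the first minimum and 92° in the second minimum. At the start C6 stands across Ni3 from P2, at the end the former H5 from Cl1, and no rearranged form was examined. No length is given for C5-H5 at the saddle, where the method is less certain.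

OrbMol v2 imitates ωB97M-V/def2-TZVPD; a small network trained at this level on similar steps corrected the electronic energies. Next we write the energies beside the lengths. The measure is gas-phase electronic energy, from the starting form, save where noted. We find an activation barrier of 2.0 kcal/mol in electronic energy. A single starting conformer stands behind the barrier. The guess for the barrier in electronic energy, 5.0 kcal/mol, was 3.0 kcal/mol too high. Beside it we add a free energy barrier of 1.7 kcal/mol at 298 K and one atmosphere (low modes treated after Grimme). The thermal terms were taken from the potential without the correction. The end lies at -0.1 kcal/mol in electronic energy against the start, which counts as level. In free energy at 298 K, the end minus the start is 0.2 kcal/mol. One barrier of the step, forward or back, is near the error of the method. Electronic energies contain no zero-point energy, while a hydrogen moves in this step.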